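`C[C:9]#[N+:8][O-:6].COc1ccc(C[C:2]#[CH:5])cc1`

Five atoms make up the ring in which the bonds change: C9, N8 and O6 from one partner, C5 and C2 from the other. The reaction as drawn is `C[C:9]#[N+:8][O-:6].COc1ccc(C[C:2]#[CH:5])cc1>>COc1ccc(C[c:2]2[o:6][n:8][c:9](C)[cH:5]2)cc1`. In `C[C:9]#[N+:8][O-:6]` these three atoms form a chain: C9 carries a methyl group and is triply bonded to N8, which bears a positive formal charge, and N8 is singly bonded to O6, which bears a negative one. In `COc1ccc(C[C:2]#[CH:5])cc1` the other two atoms are the ends of a carbon-carbon triple bond. C5 is the terminal carbon and carries a hydrogen; C2 carries a methylene group, and that methylene group links it to a benzene ring with a methoxy group in the para position.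

The labelled product, `COc1ccc(C[c:2]2[o:6][n:8][c:9](C)[cH:5]2)cc1`, shows what has to be made. Two bonds form, C9-C5 and O6-C2. C9, N8, O6, C2 and C5 then stand in one ring, with the methyl group on C9 and the methylene group on C2, and with C5 still carrying its hydrogen. C5 and C2 stay bonded to each other, as do C9 and N8, and N8 and O6: none of the drawn links in this ring breaks. The benzene ring with its methoxy group is the same on both sides of the arrow.

As drawn, from left to right, this step is a 1,3-dipolar cycloaddition of a nitrile oxide to an alkyne.

By bond order is meant the Wiberg bond order in the IAO basis. Where on the path does the transition state lie? The transition state lies at 21% of the stretch of the path in which the bonds change. The two forming bonds have made 18% of their change in bond order at the transition state, on average: by that measure (under 40% early, over 60% late) it is early; where it lies on the way, in per cent of the stretch, is another measure.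

The level is B3LYP-D3(BJ)/def2-SVP in the gas phase and the energies are given in electronic energy, unless something else is named; a barrier is counted from the complex of the two partners. How high does the path climb to that transition state? The climb comes out as a barrier of 20.0 kcal/mol in electronic energy above the complex of the two partners at B3LYP-D3(BJ)/def2-SVP in the gas phase. Beside it stands a barrier of 22.2 kcal/mol in electronic energy above the complex of the two partners at ωB97M-V/def2-TZVP//B3LYP-D3(BJ)/def2-SVP in the gas phase.

C9 and C5 are one pair of atoms to look at, O6 and C2 the other. At 25% of the stretch of the path in which the bonds change the electronic energy at B3LYP-D3(BJ)/def2-SVP in the gas phase is 19.8 kcal/mol above the complex of the two partners, with C9-C5 at 2.16 Å (bond order 0.31), O6-C2 at 2.38 Å (0.20).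

Do C9-C5 and O6-C2 change together, or one after the other? Along the path O6-C2 lags behind C9-C5. In numbers, C9-C5 is half changed at 41% of the stretch of the path in which the bonds change, and O6-C2 is half changed at 57% of that stretch. The path has a single stage.

Turn once more to C9, C5, O6 and C2. At 99% of the stretch of the path in which the bonds change the electronic energy at B3LYP-D3(BJ)/def2-SVP in the gas phase is 60.5 kcal/mol below the complex of the two partners, with C9-C5 at 1.46 Å (bond order 1.19), O6-C2 at 1.45 Å (1.06). At 99% of that stretch the path is not yet at its end: the energy there lies 13.2 kcal/mol above the minimum at the product end of the path. The step as drawn has a reaction energy in electronic energy between the minima at the two ends of the path at B3LYP-D3(BJ)/def2-SVP in the gas phase that comes to -73.7 kcal/mol.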